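`[Pd:4](<-[P:2](C1CCCCC1)(C1CCCCC1)c1c(cccc1)-c1c(cccc1OC)OC)([C@H:1]([CH2:3]c1ncc(cc1-c1cccnc1)OC[C@@H]1CCN1)C(OC)=O)[Br:5]>>[PdH:4]<-1(<-[CH:1](C(OC)=O)=[CH:3]1c1ncc(OC[C@H]2NCC2)cc1-c1cccnc1)([Br:5])<-[P:2](C1CCCCC1)(c1c(cccc1)-c1c(cccc1OC)OC)C1CCCCC1`

At the far end of the drawing sits the azetidine ring, its nitrogen carrying a hydrogen. A methylene and an ether oxygen lead from that ring to a pyridine ring, and a second pyridine ring hangs on the carbon beside the one that holds C3. C3 carries H3 and leads on to C1, which holds a methyl ester and sits on the metal. The source of both energies and geometries is the neural network potential OrbMol v2. In the starting complex Pd4 carries a dimethoxybiphenylyl dicyclohexylphosphine and bromide. The step is the loss of a beta hydrogen from a palladium alkyl to the metal. In the drawing Pd4-H3 forms while C3-H3 breaks; C3 joins Pd4 as part of the bound alkene. At the start H3 and C3 are held by Pd4 in an agostic contact, which the drawing omits. On Pd4, C1 lies opposite P2 at the start and the former H3 opposite Br5 at the end; rearranged forms were left out. The bound alkene ends with its two groups on opposite sides of the double bond.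

The forecaster saw the drawing, the kind of step and a note on the starting form, and no number. The forecaster reasoned that the agostic start had already paid much of the cost of reaching the metal, leaving only a short slide of H3 from C3 onto Pd4 as C1 and C3 tightened toward a double bond. It took the electron-rich phosphine to keep the metal rich enough to donate into the breaking bond, and it judged bromide a comfortable partner opposite the incoming hydride. It counted the ester on C1 as making the emerging alkene a good acceptor of electrons from the metal, and it thought the pyridine ring on C3 weakened the C3-H3 bond and would conjugate with the new double bond. Against these gains it set a little cost for turning the substituted alkene into place against the ligand bulk, and it treated the azetidine ether as a spectator. It therefore looked for a small barrier and a late saddle point, with the bond from Pd4 to H3 almost complete and C3-H3 well stretched.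

How far has H3 travelled from C3 at the top of the climb? In the reactant form C3-H3 is 1.24 Å, at the transition state 1.66 Å. The forecast of 1.50 Å for C3-H3 at the transition state proved 0.16 Å too short. How firmly has the metal taken it? Pd4-H3 is 1.55 Å at the saddle point and 1.53 Å in the product form. For Pd4-H3 at the transition state the forecast came to 1.60 Å, 0.05 Å too long. What becomes of the metal's hold on the two carbons? In the reactant form Pd4-C3 is 2.28 Å, at the transition state 2.25 Å. Pd4-C1 is 2.16 Å at the saddle point, against 2.05 Å in the reactant form and 2.33 Å in the product form. At the saddle point C1-C3 stands at 1.40 Å; it is 1.47 Å in the reactant form and 1.36 Å in the product form. The other ligands ride along with the metal. Pd4-P2 is 2.37 Å in the reactant form, 2.32 Å in the transition state and 2.27 Å in the product form. At the transition state Pd4-Br5 is 2.51 Å; it is 2.46 Å in the reactant form and 2.55 Å in the product form.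

OrbMol v2 aims to copy ωB97M-V/def2-TZVPD; a small network trained at this level on similar steps corrected the electronic energies. What does the climb cost? The zero is the starting form, with gas-phase electronic energy, where nothing else is named. The computation returns a barrier of 2.1 kcal/mol in electronic energy. The barrier comes from a single starting conformer. On the barrier in electronic energy the forecaster named 5.0 kcal/mol, which is 2.9 kcal/mol too high. The step ends 1.0 kcal/mol below its start in electronic energy. In one direction, forward or back, the barrier is near the error of the method. The electronic energies hold no zero-point energy, while a hydrogen moves in this step. The step also carries a barrier of 1.3 kcal/mol in free energy (298 K, one atmosphere, low modes after Grimme), and in free energy at 298 K the end lies at -1.4 kcal/mol against the start. The thermal terms were taken from the uncorrected potential. All of this concerns the single hop of H3 from C3 to Pd4. Only this one step of the cycle was calculated.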